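`C#[C:5][C:8](C)(N)[C-:1]=[NH2+:3]`

The bonds to be made and broken, C1-C5 and C8-C5, are read off the labelled reaction `C#[C:5][C:8](C)(N)[C-:1]=[NH2+:3]>>C#[C:5]/[C:1]([NH2:3])=[C:8](/C)N`. What changes in this step is this: a carbon-carbon bond forms, a carbon-carbon bond breaks, a carbon-carbon single bond becomes a double bond and a carbon-nitrogen double bond becomes a single bond; the class of this step holds steps that start from one molecule, taken from a public data set and computed anew, that share one pattern of such changes with it. The class takes in which changing bonds share an atom and leaves out all else in a structure; in size the members go up to 10 non-hydrogen atoms. The reactant is a single open-chain molecule. C8 bears a methyl group, an amino group, the ethynyl group through C5, and C1. C1 bears C8 and N3, has no hydrogen and carries a formal negative charge. N3, double-bonded to C1, bears two hydrogens and a formal positive charge, and the molecule as a whole is neutral. C5 is the inner carbon of a terminal alkyne, and its triple bond runs to an unlabelled carbon with one hydrogen. The ethynyl group changes its place in this step: C8-C5 breaks and C1-C5 forms, which carries C5 from one end of C1-C8 to the other. C1-N3 drops to a single bond and C1-C8 rises to a double bond. At the saddle point, three of the four labelled atoms form a ring, and the fourth lies outside it. The product has no formal charges: C1 now bears the ethynyl group and an amino group holding N3, and is double-bonded to C8, which bears its methyl and amino groups. Barriers from the minimum at the reactant end of the path, in electronic energy, in the gas phase, on geometries optimised at B3LYP-D3(BJ)/def2-SVP. This step's barrier is 22.3 kcal/mol at B3LYP/def2-SVP and 22.7 kcal/mol at B3LYP-D3(BJ)/def2-SVP: it moves by +0.4 kcal/mol. The 137 steps of its class computed alike show +0.2 kcal/mol in the median for that change, eight of ten between -0.4 kcal/mol and +0.6 kcal/mol: this step lies inside that span. A small median move, +0.2 kcal/mol: the allowance is what to mind; for a next step of this class computed alike, add the class's median to its barrier at B3LYP/def2-SVP and allow 0.6 kcal/mol either way for the barrier at B3LYP-D3(BJ)/def2-SVP: it held in eight of ten or more of these steps. Two distances for this step: 0.4 kcal/mol between its barriers at B3LYP/def2-SVP and at B3LYP-D3(BJ)/def2-SVP as they stand, 0.2 kcal/mol once the median is added (22.5 kcal/mol): the latter is within the allowance. This step is one of the 137 steps counted.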